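In `FC(F)(F)[C:7]([CH:2]=[C:3]=[O:4])=[O:8]`, a trifluoromethyl group sits on C7, the ketone carbon that carries O8. C7 is joined to C2, which bears one hydrogen, and C2 is joined to C3, the ketene carbon, doubly bonded to both C2 and O4. In `COC(=O)[CH:1]=[O:5]`, C1 bears one hydrogen and a methyl ester group and is doubly bonded to O5. The product side is the single molecule `COC(=O)[C@@H:1]1[O:8][C:7](C(F)(F)F)=[CH:2][C:3](=[O:4])[O:5]1`. The step drawn here, read from left to right, is a [4+2] cycloaddition of an alpha-oxoketene with a carbonyl compound to a 1,3-dioxin-4-one.

Two new bonds appear on the product side. O8-C1 forms between the ketone oxygen of the first molecule and the carbon of the second. C3-O5 forms between the ketene carbon of the first molecule and the oxygen of the second. No atom leaves either molecule. What is gone is double-bond links: O8-C7 drops to a single bond, C2-C3 drops to a single bond, and C1-O5 drops to a single bond. C7-C2 rises to a double bond, and this places the trifluoromethyl group on an alkene carbon of the product. The new ring has six atoms, in the order C1, O8, C7, C2, C3, O5. C3 is now the carbonyl carbon of a cyclic ester, with O4 outside the ring and O5 inside it. C1 now has four different neighbours: O5, O8, the carbon of the methyl ester group and a hydrogen. The product is drawn as one mirror-image form at that carbon.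

The energies are electronic, in the gas phase; reaction energies are differences between the separate, relaxed molecules of the two sides; only the level of the energy changes: the geometries are those of B3LYP-D3(BJ)/def2-SVP. This step's reaction energy is -32.2 kcal/mol at B3LYP-D3(BJ)/def2-SVP and -24.4 kcal/mol at B3LYP-D3(BJ)/def2-TZVP, a shift of +7.8 kcal/mol. Among the 473 steps counted for this class, the median shift is +7.6 kcal/mol, with eight of ten between +6.4 kcal/mol and +9.2 kcal/mol; among those counted, this step lies inside that span. As to a further step of the class, its reaction energy at B3LYP-D3(BJ)/def2-SVP plus 7.6 kcal/mol stands for the one at B3LYP-D3(BJ)/def2-TZVP, with a margin of 1.6 kcal/mol, as far as that span reaches from the median; the margin tells how well the one level can stand in for the other in this class, not how accurate either is. On this step: -32.2 kcal/mol plus 7.6 kcal/mol gives -24.6 kcal/mol, against -24.4 kcal/mol at B3LYP-D3(BJ)/def2-TZVP; 0.2 kcal/mol apart, inside the margin. This step's reaction energy is better taken from ωB97M-V/def2-TZVP, which on the same geometries gives -30.6 kcal/mol.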